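In the reaction as drawn, `[CH:2]#[N+:5][CH2-:3].N#C[C:1]1=[CH:6]CCC1>>N#C[C@@:1]12CCC[C@@H:6]1[CH:2]=[N:5][CH2:3]2`, a cyano group sits on C1 of the alkene, and the other alkene carbon, C6, carries one hydrogen. The step drawn here, read from left to right, is a 1,3-dipolar cycloaddition of a nitrile ylide to an alkene.

The alkene `N#C[C:1]1=[CH:6]CCC1` is a five-membered carbocycle with its one double bond inside the ring. The ylide `[CH:2]#[N+:5][CH2-:3]` has three heavy atoms in a row, C2, N5 and C3: C2 is a terminal carbon with one hydrogen and a triple bond to nitrogen, N5 bears a formal positive charge, and the methylene carbon C3 bears a formal negative charge. Two bonds form. C2-C6 joins the terminal carbon of the ylide to the hydrogen-bearing alkene carbon, and C3-C1 joins the methylene carbon to the cyano-bearing alkene carbon. C6-C1 drops to a single bond. The carbon-nitrogen triple bond of the ylide appears as a double bond in the product. The product `N#C[C@@:1]12CCC[C@@H:6]1[CH:2]=[N:5][CH2:3]2` carries no formal charge. It is a bicycle of two five-membered rings that share one bond, and the new ring holds one nitrogen and four carbons. C1 and C6 are drawn with defined configuration in the product.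

The level is B3LYP-D3(BJ)/def2-SVP in the gas phase, for geometries and harmonic frequencies too; the class is one in which two molecules become one; the two reaction energies told here are taken between the separate, relaxed molecules of the two sides, as the product side's energy less the reactant side's; free energies are for ideal gases at 298.15 K, each species at 1 atm. A correction of +19.4 kcal/mol leads from this step's reaction energy of -67.8 kcal/mol in electronic energy to -48.4 kcal/mol in free energy. +14.7 kcal/mol is the entropy term by itself: two freely moving molecules have become one, which trades translation and rotation for vibration; beside the entropy term stands +4.7 kcal/mol of zero-point energy and thermal enthalpy. For the 22,021 computed steps of whatever class in which two molecules become one, the largest with 28 non-hydrogen atoms, the median correction is +18.1 kcal/mol, four in five from +16.1 kcal/mol to +19.7 kcal/mol; so a step of no known class is estimated by its electronic reaction energy plus 18.1 kcal/mol, with 2.0 kcal/mol as the margin. That margin comes from the classes counted, most of them cycloadditions, and does not hold for every class: many steps that join two molecules add only about 15 kcal/mol. In this one class 262 steps are counted: median correction +19.4 kcal/mol, four fifths of them between +18.3 kcal/mol and +20.3 kcal/mol; this step's own correction lies inside that range. To estimate the reaction energy in free energy of a further step of this class, add 19.4 kcal/mol to its electronic reaction energy and allow 1.1 kcal/mol (how far that range reaches from its median); neither margin says how accurate a reaction energy is at this level: each measures the spread of the correction. For this step the count of molecules alone leads to -49.7 kcal/mol, the calculation to -48.4 kcal/mol: a gap of 1.3 kcal/mol, inside the count's margin of 2.0 kcal/mol. The class's rule on this step: -67.8 kcal/mol plus 19.4 kcal/mol gives -48.4 kcal/mol, which is the computed value to the tenth; on this step the class's rule is the closer of the two. This step's electronic reaction energy is better taken from ωB97M-V/def2-TZVP, which on the same geometries gives -75.3 kcal/mol.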